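`C[C:6](=[O:5])[NH:8][CH2:3][CH3:7]`

I start with the ring. Six atoms carry all the change: O5, C6, N8, C3, C7 and H7. At the saddle point these reacting atoms form a ring of six atoms. Let me trace it on the reactant, `C[C:6](=[O:5])[NH:8][CH2:3][CH3:7]`. O5 is doubly bonded to C6. C6 is bonded to N8. N8 holds the ethyl group through C3. C3 is bonded to C7. C7 carries H7. What still lies open in the drawn molecule is the gap between H7 and O5.

Now the bonds. O5-H7 forms. C7-H7 breaks. C3-N8 breaks. That frees the two carbons of the ethyl group, and C7-C3 rises to a double bond. On the other side, N8-C6 rises to a double bond and C6-O5 drops to a single bond. I check the products. One is `[CH2:7]=[CH2:3]`. The other is `[H]/[N:8]=[C:6](\C)[OH:5]`, with the former H7 now on O5 and the old hydrogen still on N8. Every atom has its place. The whole step is `C[C:6](=[O:5])[NH:8][CH2:3][CH3:7]>>[CH2:7]=[CH2:3].[H]/[N:8]=[C:6](\C)[OH:5]`.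

So one forming bond, two breaking bonds, three changes of order, all around one ring. That is the step. The next thing I need is an energy, and an energy needs a convention. I fix it once: barriers are counted from the minimum at the reactant end of the path; unless something else is named they are given in electronic energy, in the gas phase, at B3LYP-D3(BJ)/def2-SVP. The saddle point and the minima on both sides were optimised there; every other level is a single point on those geometries.

How high is the barrier at the geometry's own level? Computed, the step has a barrier in electronic energy above the minimum at the reactant end of the path at B3LYP-D3(BJ)/def2-SVP in the gas phase that comes to 60.4 kcal/mol. And where does the product end lie? The path closes with a 33.9 kcal/mol reaction energy in electronic energy between the minima at the two ends of the path at B3LYP-D3(BJ)/def2-SVP in the gas phase.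

What is left when the dispersion term is taken out? For this saddle point I get a barrier in electronic energy above the minimum at the reactant end of the path at B3LYP/def2-SVP//B3LYP-D3(BJ)/def2-SVP in the gas phase that comes to 60.9 kcal/mol. As for the term itself, at B3LYP-D3(BJ)/def2-SVP, in electronic energy, the D3(BJ) dispersion term moves the barrier, counted from the minimum at the reactant end of the path, by 0.6 kcal/mol, which counts as about the same.

Next level in line. What does it say of the same climb? The single points yield a barrier in electronic energy above the minimum at the reactant end of the path at M06-2X/def2-TZVP//B3LYP-D3(BJ)/def2-SVP in the gas phase that comes to 63.1 kcal/mol. Against the geometry's own level, in electronic energy in the gas phase, the change from B3LYP-D3(BJ)/def2-SVP to M06-2X/def2-TZVP//B3LYP-D3(BJ)/def2-SVP raises the barrier, counted from the minimum at the reactant end of the path, by 2.7 kcal/mol. The two ends of the path are set apart by a 30.2 kcal/mol reaction energy in electronic energy between the minima at the two ends of the path at M06-2X/def2-TZVP//B3LYP-D3(BJ)/def2-SVP in the gas phase.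

One level remains. I take its reaction energy before anything else: the calculation finds a 30.4 kcal/mol reaction energy in electronic energy between the minima at the two ends of the path at ωB97M-V/def2-TZVP//B3LYP-D3(BJ)/def2-SVP in the gas phase. Then the climb, which is a barrier in electronic energy above the minimum at the reactant end of the path at ωB97M-V/def2-TZVP//B3LYP-D3(BJ)/def2-SVP in the gas phase that comes to 63.0 kcal/mol. And the shift: in electronic energy in the gas phase, the change from B3LYP-D3(BJ)/def2-SVP to ωB97M-V/def2-TZVP//B3LYP-D3(BJ)/def2-SVP raises the barrier, counted from the minimum at the reactant end of the path, by 2.6 kcal/mol.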